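`C/[N:4]=[N+:5](/C)[O-:1].CO[CH:3]=[CH2:8]`

N4-C3 and O1-C8 are the two bonds to make. Nothing is marked to break outright: N4-N5 drops to a single bond, and C3-C8 drops to a single bond. The N5-O1 bond is drawn single on both sides, which leaves the drawing silent on it.

Now the partners. In `C/[N:4]=[N+:5](/C)[O-:1]`, N4 and N5 each carry a methyl group, O1 sits on N5, N5 has the formal plus charge and O1 the formal minus charge. In `[CH2:8]=[CH:3]OC`, C3 carries the methoxy group and C8 is the methylene end. The drawn product `CO[C@@H:3]1[CH2:8][O:1][N:5](C)[N:4]1C` has a five-membered ring running C3, N4, N5, O1, C8, with the methoxy group still on C3 and both methyl groups still on their nitrogens.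

At the saddle point, the reacting atoms form a ring of five atoms, and the transition state is endo. That saddle point and the minima on both sides were optimised at B3LYP-D3(BJ)/def2-SVP. Every other level below is a single point on those structures.

Open questions: how high is the saddle point above the two molecules, what is the energy of the whole step, and how far do these numbers differ from level to level?

Unless something else is named, an energy here is an electronic energy at B3LYP-D3(BJ)/def2-SVP in the gas phase, and a barrier is counted from the separated molecules. This step has a 24.3 kcal/mol barrier in electronic energy above the separated molecules at B3LYP-D3(BJ)/def2-SVP in the gas phase. For the whole step, the calculation gives a -14.3 kcal/mol reaction energy in electronic energy between the separate, relaxed molecules of the two sides at B3LYP-D3(BJ)/def2-SVP in the gas phase.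

Basis set next. Here the step has a 29.5 kcal/mol barrier in electronic energy above the separated molecules at B3LYP-D3(BJ)/def2-TZVP//B3LYP-D3(BJ)/def2-SVP in the gas phase, and the whole step comes to a -7.4 kcal/mol reaction energy in electronic energy between the separate, relaxed molecules of the two sides at B3LYP-D3(BJ)/def2-TZVP//B3LYP-D3(BJ)/def2-SVP in the gas phase. Set against B3LYP-D3(BJ)/def2-SVP, B3LYP-D3(BJ)/def2-TZVP//B3LYP-D3(BJ)/def2-SVP raises the barrier, counted from the separated molecules, by 5.2 kcal/mol, both in electronic energy in the gas phase.

Then a change of functional and basis set at once. The step now has a 30.8 kcal/mol barrier in electronic energy above the separated molecules at ωB97X-D/6-311+G(d,p)//B3LYP-D3(BJ)/def2-SVP in the gas phase, and the whole step comes to a -14.8 kcal/mol reaction energy in electronic energy between the separate, relaxed molecules of the two sides at ωB97X-D/6-311+G(d,p)//B3LYP-D3(BJ)/def2-SVP in the gas phase. Set against B3LYP-D3(BJ)/def2-SVP, ωB97X-D/6-311+G(d,p)//B3LYP-D3(BJ)/def2-SVP raises the barrier, counted from the separated molecules, by 6.5 kcal/mol, both in electronic energy in the gas phase.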